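Question: what does exchanging a trifluoromethyl group for a trifluoroacetyl group do to the barrier and the transition state of the addition of an alkyne to dichloroketene?

Both reactions share the ketene `O=C=C(Cl)Cl`, a triple bond with one hydrogen at its end, and a neighbouring carbon that bears two methyl groups. The trifluoromethyl member reacts as `O=[C:7]=[C:3](Cl)Cl.CC(C)(C(F)(F)F)[C:2]#[CH:8]>>CC(C)(C(F)(F)F)[C:2]1=[CH:8][C:7](=O)[C:3]1(Cl)Cl`, and the trifluoroacetyl member as `O=[C:7]=[C:3](Cl)Cl.CC(C)(C(=O)C(F)(F)F)[C:2]#[CH:8]>>CC(C)(C(=O)C(F)(F)F)[C:2]1=[CH:8][C:7](=O)[C:3]1(Cl)Cl`. The same atoms react in both: C3 and C7 are the two carbons of the ketene, and C2 and C8 are the two carbons of the triple bond, with the hydrogen on C8. Two bonds form, C3-C2 and C7-C8, while C3-C7 drops to a single bond and C2-C8 drops to a double bond. Each product holds a new four-membered ring.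

The one change lies in the alkyne: `[CH:8]#[C:2]C(C)(C)C(F)(F)F` against `[CH:8]#[C:2]C(C)(C)C(=O)C(F)(F)F`. The varied group stands on the carbon bonded to C2. It sits on no reacting atom and next to none, with one carbon between it and C2.

What happens to the barrier, and in which direction? Does the transition state place its two new bonds differently? Where does the step end?

For the energies, here the level is ωB97M-V/def2-TZVP//B3LYP-D3(BJ)/def2-SVP in the gas phase, energies are told in electronic energy and a barrier is measured from the separated molecules, save where something else is named. Going from the trifluoromethyl member to the trifluoroacetyl member lowers the barrier in electronic energy above the separated molecules at ωB97M-V/def2-TZVP//B3LYP-D3(BJ)/def2-SVP in the gas phase by 1.7 kcal/mol, from 16.7 kcal/mol to 15.0 kcal/mol.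

Now the transition states, where the bond orders are of Wiberg's kind, in the IAO basis, at B3LYP-D3(BJ)/def2-SVP. The bond to ask about at the outset is C3-C2, at the alkyne carbon closest to the varied group. Then comes C7-C8, at the alkyne carbon that bears the hydrogen. The trifluoromethyl member has 2.87 Å for C3-C2 and 1.78 Å for C7-C8 at the transition state of the trifluoromethyl member. The trifluoroacetyl member has 2.84 Å for C3-C2 and 1.81 Å for C7-C8 at the transition state of the trifluoroacetyl member.

Which of the two new bonds has come further in each member? In the trifluoromethyl case, C7-C8 is further along than C3-C2 at the transition state of the trifluoromethyl member. In the trifluoroacetyl case, at the transition state of the trifluoroacetyl member, C3-C2 is less advanced than C7-C8. Set side by side, the two members are about the same in the C7-C8 distance, the share of its change in bond order that C3-C2 has made and the share of its change in bond order that C7-C8 has made, all at the transition state.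

Where on the path does the saddle point stand? In the calculation, the transition state is early in both members.

How do the two steps end? For the closed rings, the reaction energy in electronic energy between the separate, relaxed molecules of the two sides at ωB97M-V/def2-TZVP//B3LYP-D3(BJ)/def2-SVP in the gas phase for the trifluoromethyl member, -56.5 kcal/mol, and that for the trifluoroacetyl member, -56.5 kcal/mol, are about the same.

The optimised structures also carry barriers of their own: the barrier in electronic energy above the separated molecules at B3LYP-D3(BJ)/def2-SVP in the gas phase for the trifluoroacetyl member, 8.2 kcal/mol, is lower than that for the trifluoromethyl member, 9.7 kcal/mol.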